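`COC(=O)C[N+:7](=[CH2:1])[O-:4].N#C[C:8]#[C:2]C#N`

Student: What happens, bond by bond, when these two molecules close up to a ring, and how high is the hill?

Begin with the bonds. C1-C8 forms and O4-C2 forms; those are the two new links. To name the players, partner A is `[CH2:1]=[N+:7]([O-:4])CC(=O)OC`, which bears C1, O4 and N7, and partner B is `N#C[C:8]#[C:2]C#N`, which bears C2 and C8. In partner A the chain C1, N7, O4 carries a formal positive charge on nitrogen and a formal negative charge on oxygen, and N7 also holds a methylene group that leads to a methyl ester. In partner B each carbon of the triple bond carries a cyano group. As drawn, C1-N7 drops to a single bond, and the triple bond of partner B ends as the double bond of the product. The product is written `COC(=O)CN1CC(C#N)=C(C#N)O1`.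

Which partner hands electrons to the other? Look at the frontier orbitals: the gap from the HOMO of partner B to the LUMO of partner A at B3LYP-D3(BJ)/def2-SVP, 8.2 eV, is larger than the gap from the HOMO of partner A to the LUMO of partner B at B3LYP-D3(BJ)/def2-SVP, 2.9 eV.

How close have the ends come at the saddle point? There the reacting atoms make a ring of five, and the optimised structure has C1-C8 at 2.26 Å and O4-C2 at 2.06 Å at the transition state. For the finished ring the same two contacts stand as C1-C8 at 1.52 Å at the product end of the path and O4-C2 at 1.36 Å.

How much bonding is already there? A word on definitions: charges are IAO charges and bond orders are Wiberg bond orders in the IAO basis. With that settled, the bond order of C1-C8 at the transition state, 0.29, and that of O4-C2, 0.32, are about the same. The calculation adds that on average the two forming bonds stand at 28% of their change in bond order at the transition state. Where does that place the saddle point between the two ends? By this count the transition state is early, and the path has a single stage.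

Now the energies, with the convention stated once: barriers are counted from the separated molecules; unless something else is named they are given in free energy (low modes after Grimme, 1 M), in the gas phase, at B3LYP-D3(BJ)/def2-SVP. How high is the hill? Computed, it is a 10.5 kcal/mol barrier in free energy (low modes after Grimme, 1 M) above the separated molecules at B3LYP-D3(BJ)/def2-SVP in the gas phase. Does the answer depend on the method? Here, keeping the structures of the saddle point and of the minima on both sides as B3LYP-D3(BJ)/def2-SVP gave them, the barrier in free energy (low modes after Grimme, 1 M) above the separated molecules in the gas phase is 10.5 kcal/mol at B3LYP-D3(BJ)/def2-SVP, 14.6 kcal/mol at B3LYP-D3(BJ)/def2-TZVP, 13.8 kcal/mol at M06-2X/6-311+G(d,p) and 12.7 kcal/mol at ωB97X-D/def2-SVP. And where does the step end? The ring closure comes with a reaction energy of -38.5 kcal/mol in free energy (low modes after Grimme, 1 M) between the separate, relaxed molecules of the two sides at B3LYP-D3(BJ)/def2-SVP in the gas phase.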